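The forecaster saw a drawing and a short list: the two reactants, the product, the bonds that change, the level and the medium. It had no computed energy, length or charge. The drawn step comes with labels on its reacting atoms, and those labels carry through everything below. It runs `C1C[C:1](=[CH2:3])[C:6]1=[CH2:4].C/[N:2]=[CH:9]/C1CC1>>C[N:2]1[CH2:3][C:1]2=[C:6](CC2)[CH2:4][C@@H:9]1C1CC1`.

The step drawn here, read from left to right, is a hetero-Diels-Alder reaction of a diene with a heterodienophile.

Partner A is `[CH2:4]=[C:6]1CC[C:1]1=[CH2:3]`, which bears C1, C3, C4 and C6, and partner B is `C/[N:2]=[CH:9]/C1CC1`, which bears N2 and C9.

What can be read off the drawing? In partner A a four-membered ring carries two exocyclic methylene groups on neighbouring ring atoms: C3 is attached to C1, and C4 to C6. In partner B, N2 bears a methyl group and C9 bears a cyclopropyl group and one hydrogen. Two bonds form, C4-C9 and C3-N2, and the atoms N2, C3, C1, C6, C4 and C9 close a six-membered ring in the product. C6-C1 rises to a double bond, while C4-C6, C1-C3 and C9-N2 each drop to a single bond. The four-membered ring stays, and it shares C1 and C6 with the new ring.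

How high a barrier would a reader of this drawing name? The forecaster reasoned that the ring would keep the two methylene ends ready to reach partner B. It argued that a double bond inside the four-membered ring would work against the step. It judged that a methyl group on nitrogen and a cyclopropyl group on carbon would give partner B no activation. The barrier should then be clearly higher than for an activated partner.

What shape would the saddle point take? The forecaster reasoned that C9 would carry the larger frontier-orbital lobe. It expected C4-C9 to be the more advanced and the shorter of the forming bonds, and it expected C3-N2 to be the longer one. The forecaster reasoned that the step would release only a moderate amount of energy, and it concluded that the transition state would be central.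

How long is the carbon-carbon bond at the saddle point? The optimised structure has C4-C9 at 2.75 Å at the transition state. The forecast of 2.15 Å for C4-C9 is 0.60 Å shorter than the calculated value.

And the carbon-nitrogen bond? Here the calculation has C3-N2 at 1.78 Å. The forecast of 2.30 Å for C3-N2 is 0.52 Å longer than the calculated value. The path ends with C4-C9 at 1.56 Å at the product end of the path and C3-N2 at 1.47 Å.

The charges are IAO charges and the bond orders are of Wiberg's kind, in the IAO basis, at B3LYP-D3(BJ)/def2-SVP. How far have the bonds come at the saddle point? The forming pair stands at a bond order of 0.20 for C4-C9 at the transition state and a bond order of 0.60 for C3-N2. The bonds drawn double in the reactants show a bond order of 1.60 for C4-C6, a bond order of 1.29 for C1-C3 and a bond order of 1.55 for C9-N2. The bond between the two ring carbons shows a bond order of 1.29 for C6-C1. C4-C9 has made 20% of its change in bond order, and C3-N2 has made 60% of its change in bond order. The two forming bonds have made 40% of their change in bond order on average. The blind forecast that the transition state would be central does not hold: the saddle point is early.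

How does the path run between its two ends? The path runs in one stage, and along the path C3-N2 changes before C4-C9.

Now the energies. Unless the sentence names something else, read every energy as electronic energy at M06-2X/def2-TZVP on geometries from B3LYP-D3(BJ)/def2-SVP in the gas phase and every barrier as measured from the separated molecules.

Which way does the charge go? The frontier orbitals of the separate partners come first. Partner A has the HOMO of partner A at -6.2 eV at B3LYP-D3(BJ)/def2-SVP and the LUMO of partner A at -1.1 eV at B3LYP-D3(BJ)/def2-SVP. Partner B has the HOMO of partner B at -6.7 eV at B3LYP-D3(BJ)/def2-SVP and the LUMO of partner B at 0.1 eV at B3LYP-D3(BJ)/def2-SVP. Across these two pairs, the gap from the HOMO of partner A to the LUMO of partner B at B3LYP-D3(BJ)/def2-SVP, 6.3 eV, is larger than the gap from the HOMO of partner B to the LUMO of partner A at B3LYP-D3(BJ)/def2-SVP, 5.6 eV. Partner A has taken up 0.13 e of charge at the transition state, and partner B has given up 0.13 e of charge at the transition state.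

What does the whole step release? Between its two sides lies a -27.4 kcal/mol reaction energy between the separate, relaxed molecules of the two sides, in electronic energy at M06-2X/def2-TZVP//B3LYP-D3(BJ)/def2-SVP in the gas phase.

What does the climb cost, and who pays for it? The 19.3 kcal/mol of electronic energy to distort partner A, the 5.3 kcal/mol of electronic energy to distort partner B and the electronic interaction energy of -5.7 kcal/mol between them add up to the barrier of 18.9 kcal/mol in electronic energy above the separated molecules at B3LYP-D3(BJ)/def2-SVP in the gas phase.

The other figure for the climb is a 24.1 kcal/mol barrier above the separated molecules, in electronic energy at M06-2X/def2-TZVP//B3LYP-D3(BJ)/def2-SVP in the gas phase. The blind forecast of 28.0 kcal/mol for the barrier in electronic energy above the separated molecules at M06-2X/def2-TZVP//B3LYP-D3(BJ)/def2-SVP in the gas phase lies 3.9 kcal/mol over the calculated value.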